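Which bonds have to be made and broken in `[CH:4]#[N+:2][S-:5].CO[C:9]1=[CH:7]CCC1=O>>CO[C@:9]12C(=O)CC[C@H:7]1[CH:4]=[N:2][S:5]2`, and how high is the barrier of that step?

Start with the bonds. Two have to be made, C4-C7 and S5-C9. Nothing breaks outright: C4-N2 drops from a triple to a double bond, and C7-C9 drops from a double to a single bond. Every atom of both partners stays in the product.

Now take the partners in turn. The open-chain one, `[CH:4]#[N+:2][S-:5]`, has three heavy atoms in a row: C4 carries one hydrogen and a triple bond to N2, and N2 is joined to S5. As drawn, N2 bears a formal positive charge and S5 a formal negative charge. The two ends of that chain are C4 and S5, and these are the atoms that take up new bonds. N2, in the middle, takes up none.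

The other partner, `CO[C:9]1=[CH:7]CCC1=O`, is a five-membered carbon ring with a ketone. Its ring double bond runs between C7 and C9. C9 bears the methoxy group and is joined to the ketone carbon. C7 bears one hydrogen and is joined to a ring methylene. The two ends of the chain meet the two ends of this double bond: C4 goes to C7, and S5 goes to C9, the carbon with the methoxy group.

Look at the product, `CO[C@@:9]12[S:5][N:2]=[CH:4][C@@H:7]1CCC2=O`. C4-C7 and S5-C9 close a new five-membered ring of C4, N2, S5, C9 and C7, and this ring shares the C7-C9 bond with the carbon ring. C9 now has four bonds to heavy atoms: the methoxy oxygen, S5, the ketone carbon and C7. The formal charges of the chain are gone as drawn.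

The drawn structures settle which atoms meet; the height of the barrier takes a calculation.

Each number in a solvent rests on single points at the gas-phase geometries, in electronic energy at B3LYP-D3(BJ)/def2-SVP, and is set against the gas phase; the barrier is counted from the complex of the two partners; up to 0.5 kcal/mol counts as about the same. For this step the calculation gives a barrier of 6.3 kcal/mol in the gas phase. The conductor-like model raises the barrier by 1.1 kcal/mol in acetonitrile and raises it by 0.6 kcal/mol in toluene. SMD raises the barrier by 1.3 kcal/mol in acetonitrile and raises it by 1.0 kcal/mol in toluene. The conductor-like model and SMD lie within 0.5 kcal/mol of each other in the barrier, for each solvent. By charge is meant the IAO charge.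

The labelled atoms, as drawn, are C4, N2 and S5 of the open-chain partner and C7 and C9 of the ring, and at them C4-C7 and S5-C9 form, C4-N2 drops to a double bond and C7-C9 drops to a single bond.

Signs aside, the labelled atoms bear about as much charge at the transition state as at the reactant end of the path. Of every 100 steps computed alike whose labelled atoms bear about as much charge, signs aside, at the transition state, acetonitrile in the conductor-like model lowers the barrier in 46, leaves it about the same in 36 and raises it in 18: this step is one of the 18 with the higher barrier; in SMD acetonitrile raises this step's barrier.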